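Note to self, starting from what is drawn: `C1CC[C@H](CN1C(=O)[CH:2]=[CH2:6])n1nc(c2c1ncnc2N)-c1nnn(c1)-c1c(cc(Cl)cc1)O.[N+:9](#[C:7]C1CCCCC1)[O-:1]>>C(N1CCC[C@@H](n2nc(c3c2ncnc3N)-c2nnn(c2)-c2c(cc(Cl)cc2)O)C1)([C@H:2]1[CH2:6][C:7](C2CCCCC2)=[N:9][O:1]1)=O`

Read left to right, the step is a cycloaddition of a nitrile oxide to a terminal alkene.

Reading the left side: the substrate has a terminal alkene, with C6 as its methylene end and C2 as the carbon that bears the amide carbonyl. The amide nitrogen belongs to a piperidine ring, and that ring carries the large fused heterocycle. In the cyclohexyl nitrile oxide, C7 carries the cyclohexyl ring, and N9 stands between C7 and O1, with a formal plus on N9 and a formal minus on O1.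

Reading the right side: C6-C7 and C2-O1 form, C6-C2 falls to a single bond, and C7-N9 falls to a double bond. The product holds a new five-membered ring with its oxygen and nitrogen side by side. The amide carbonyl stays on C2.

So what can be said from the drawing? The forecaster was given the structures, the bonds that change, the method and the questions, and no number. The forecaster reasoned that C6-C7 would run ahead, because carbon orbitals would overlap well and the terminal C6 would offer no substituents. It reasoned that the contact of O1 with the amide-bearing C2 would remain longer.

For the barrier, the forecaster thought the amide would lower the acceptor orbital of the alkene only a little, and it thought the cyclohexyl group would raise the energy of the nitrile oxide slightly. The forecaster reasoned that dispersion attraction between the two large partners would help most. It expected the cyclohexyl ring to contact the piperidine and the amide. The forecaster concluded that the barrier would sit below that of a simple nitrile oxide addition.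

Now the calculation, energy to begin with.

Both energies and geometries are those of OrbMol v2 (a neural network potential). The potential mimics ωB97M-V/def2-TZVPD. Energies and geometries both carry a correction from a small network trained on related steps at the potential's target DFT level.

Barriers count from the separated molecules, as gas-phase electronic energy.

How high is the climb? The step needs a 10.0 kcal/mol barrier. The blind guess of 9.0 kcal/mol for the barrier lies 1.0 kcal/mol under the calculated value. The barrier belongs to one initial conformer.

And the two sides of the drawn equation? They differ by a reaction energy that comes to -49.4 kcal/mol between the separate, relaxed molecules of both sides.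

Next, the bonds themselves. Wiberg bond orders and charges were computed with GFN2-xTB. The new contacts carry a bond order of 0.26 for C6-C7 in the transition state and a bond order of 0.19 for C2-O1. Beside them stand a bond order of 1.66 for C6-C2, a bond order of 2.11 for C7-N9 and a bond order of 1.37 for N9-O1.

Last come the lengths. For the carbon-carbon contact, the calculation returns a C6-C7 length of 1.51 Å at the product end of the path and C6-C7 measuring 2.20 Å at the transition state. The forecast of 2.20 Å for C6-C7 is exactly the calculated value.

The carbon-oxygen contact shows C2-O1 at 1.44 Å at the end of the path and C2-O1 measuring 2.26 Å at the saddle point. The forecast of 2.40 Å for C2-O1 is 0.14 Å longer than the calculated value.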